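Here is the problem as it is set. Take the step `C[C:6](C)(/[N:5]=[NH+:7]\[NH-:4])[CH3:8]>>C[C:6](C)=[N:5][NH:7][NH:4][CH3:8]`, in which one methyl group changes its place within a single molecule. How high is the barrier above the reactant, and what is the reaction energy?

The saddle point and the energies are the RGD1 data set's: electronic energies at B3LYP-D3/TZVP in the gas phase, each side as the set optimised it. The set assigned the saddle point to this reaction with a trained classifier and reports no path followed from it at a DFT level. Bond orders (Wiberg, IAO basis) and IAO charges are ours, at B3LYP-D3(BJ)/def2-SVP on the set's geometries.

Now the solution, and you begin with the drawings. What must change? In the reactant C8 is a methyl carbon on the quaternary carbon C6, and N4 is the terminal nitrogen with the formal negative charge. In the product that methyl group stands on N4. C8-N4 forms. C8-C6 breaks. C6-N5 rises to a double bond, and N7-N5 drops to a single bond. What ring do the reacting atoms make? Count C8, C6, N5, N7 and N4: five atoms.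

What would you expect from the structures alone? The forecaster pictured an internal substitution at the methyl carbon by a good nucleophile. It reasoned that the small ring forbids a linear attack and that alkyl groups should migrate poorly. The forecaster thought that the collapse of the separated charges would help. For the geometry it expected a fairly even bridge, with the new bond to nitrogen the shorter of the two.

How high is the climb? The calculation gives a barrier above the reactant that comes to 59.0 kcal/mol. On the barrier: the blind forecast of 38.0 kcal/mol for the barrier came out 21.0 kcal/mol too low.

Where does the methyl carbon stand at the saddle point? The calculation places it at 2.31 Å for C8-N4 and 2.40 Å for C8-C6 at the transition state. On the forming bond: the forecast of 2.05 Å for C8-N4 came out 0.26 Å too short. On the breaking bond: the forecast of 2.15 Å for C8-C6 came out 0.25 Å too short.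

How do the two sides compare? The calculation gives a reaction energy that comes to -7.2 kcal/mol. For the way back it gives a reverse barrier above the product that comes to 66.2 kcal/mol.

The answer: a barrier of 59.0 kcal/mol above the reactant at B3LYP-D3/TZVP; a reaction energy of -7.2 kcal/mol at B3LYP-D3/TZVP.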